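Two identical ketenes, head to tail: the forecaster thought at once of a four-membered lactone ring. I follow that thought before I look at any number.

I start with what is drawn. The whole step is `C[C:2](Cl)=[C:3]=O.CC(Cl)=[C:8]=[O:5]>>C/C(Cl)=[C:8]1/[C@@:2](C)(Cl)[C:3](=O)[O:5]1`. The product is `C/C(Cl)=[C:8]1\[O:5][C:3](=O)[C@:2]1(C)Cl`. Let me fix the names: partner A is `CC(Cl)=C=O`, which bears C2 and C3, and partner B is `CC(Cl)=C=O`, which bears O5 and C8. C2 carries a methyl group and a chlorine. C8 is the carbonyl carbon of the other molecule, and O5 is its oxygen. C2-C8 forms. C3-O5 forms. That closes the ring.

Now the forecast. The forecaster reasoned that C2 would attack C8 as a nucleophile. It reasoned that O5 would then close onto C3. The forecaster pictured one event in which the carbon-carbon bond should run ahead of the carbon-oxygen bond. The forecaster argued that the electron flow would begin at C2, and that O5 would only answer the acylium-like character arising at C3.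

On the barrier, the forecaster thought the chlorines should make C8 a readier acceptor. The forecaster thought the methyl group should help C2 as a nucleophile. Against this, the forecaster assumed that pulling two linear cumulenes into a small ring would cost reorganisation energy. The forecaster concluded that the barrier should stay under that of an unsubstituted ketene pair.

On geometry, the forecaster expected the C2-C8 distance to be stretched somewhat by the four substituents gathering on C2. The forecaster expected the C3-O5 distance to be the longer of the two. On position, the forecaster reasoned that one bond would be far along and the other hardly started. The forecaster concluded that the transition state as a whole should be central.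

Now I go to the calculation. Geometry comes up front. I ask how close C2 and C8 stand at the saddle point. The optimised structure has C2-C8 at 1.95 Å at the transition state. The forecast of 2.05 Å for C2-C8 is 0.10 Å longer than the calculated value and counts as a hit. For scale, the finished ring has C2-C8 at 1.51 Å at the product end of the path.

Next the oxygen end. There I find C3-O5 at 2.37 Å at the transition state. For this distance, the forecast of 2.45 Å for C3-O5 is 0.08 Å longer than the calculated value and counts as a hit. In the closed lactone the same contact stands as C3-O5 at 1.39 Å at the product end of the path.

Now the climb. I need a convention: energies are given in electronic energy at ωB97M-V/def2-TZVP//B3LYP-D3(BJ)/def2-SVP in the gas phase, unless something else is named, and a barrier is counted from the separated molecules. I split the climb into its parts at the geometry level: the 11.8 kcal/mol of electronic energy to distort partner A, the 19.5 kcal/mol of electronic energy to distort partner B and the electronic interaction energy of -17.3 kcal/mol between them add up to the barrier of 14.0 kcal/mol in electronic energy above the separated molecules at B3LYP-D3(BJ)/def2-SVP in the gas phase. Which molecule pays for bending? The electronic distortion energy of partner B at B3LYP-D3(BJ)/def2-SVP in the gas phase, 19.5 kcal/mol, is larger than that of partner A, 11.8 kcal/mol. Then I take the refined energy, and the computed result is a barrier in electronic energy above the separated molecules at ωB97M-V/def2-TZVP//B3LYP-D3(BJ)/def2-SVP in the gas phase that comes to 16.6 kcal/mol. On the height, the blind forecast of 27.0 kcal/mol for the barrier in electronic energy above the separated molecules at ωB97M-V/def2-TZVP//B3LYP-D3(BJ)/def2-SVP in the gas phase lies 10.4 kcal/mol over the calculated value. The far side of the step shows a reaction energy in electronic energy between the separate, relaxed molecules of the two sides at ωB97M-V/def2-TZVP//B3LYP-D3(BJ)/def2-SVP in the gas phase that comes to -42.7 kcal/mol.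

Lengths alone do not tell me how far each bond has come. I want bond orders. A word on terms: by bond order is meant the Wiberg bond order in the IAO basis, by charge the IAO charge, at B3LYP-D3(BJ)/def2-SVP. For the carbon-carbon contact, C2-C8 stands at 44% of its change in bond order at the transition state. For the carbon-oxygen contact, C3-O5 stands at 10% of its change in bond order. I commit to the pair as a whole: on average the two forming bonds stand at 27% of their change in bond order. Where on the path does that put the saddle point? The blind forecast that the transition state would be central does not hold: this is an early transition state.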